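Which bonds have to be made and broken in `C/[N:9]=[N+:3](\C)[N-:8]C(=O)C(F)(F)F.C[C:5]#[C:1]CC#N>>C[N:9]1[N:3](C)[N:8](C(=O)C(F)(F)F)[C:5](C)=[C:1]1CC#N`, and what stands at the reacting atoms on each side?

As drawn, from left to right, this step is a 1,3-dipolar cycloaddition of an azimine to an alkyne.

N9-C1 and N8-C5 have to be made, and these are the two new bonds of the product. No bond has to be broken outright. N9-N3, a double bond in the azimine, drops to a single bond. C1-C5, the triple bond of the alkyne, is a double bond in the product.

The azimine `C/[N:9]=[N+:3](\C)[N-:8]C(=O)C(F)(F)F` is an open chain of three nitrogens. N3 is its central atom and bears the formal positive charge. N8, at one end, bears the formal negative charge, and N9, at the other end, is the atom doubly bonded to N3. Methyl groups stand on N9 and N3, and a trifluoroacetyl group is bonded to N8 through its carbonyl carbon. The alkyne `C[C:5]#[C:1]CC#N` also holds a nitrile: a methyl group stands on C5, and C1 carries a methylene group that bears the cyano group.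

The product `C[C:5]1=[C:1](CC#N)[N:9](C)[N:3](C)[N:8]1C(=O)C(F)(F)F` is a single neutral molecule with a ring of five atoms: three nitrogens and two carbons. The formal charges of N3 and N8 are gone in it. The drawing pairs the ends of the two reactants in one particular way: N9, with its methyl group, is attached to C1, the carbon with the methylene group, and N8, with its trifluoroacetyl group, is attached to C5, the carbon with the methyl group.

By reaction energy is meant the difference between the separate, relaxed molecules of the two sides; the comparison is of electronic energies in the gas phase; the geometries come from B3LYP-D3(BJ)/def2-SVP and stay the same at both levels. This step's reaction energy reads -65.4 kcal/mol at B3LYP-D3(BJ)/def2-SVP and -53.9 kcal/mol at B3LYP-D3(BJ)/def2-TZVP: the reaction energy shifts by +11.5 kcal/mol. Within the class, over 413 counted steps, shifts run from +7.8 kcal/mol to +11.4 kcal/mol in eight cases of ten, with a median of +9.5 kcal/mol; this step, one of those counted, lies over that span. For a further step in this class, the reaction energy at B3LYP-D3(BJ)/def2-TZVP is estimated as the one at B3LYP-D3(BJ)/def2-SVP plus 9.5 kcal/mol; the margin is 1.9 kcal/mol, that span's farthest reach from its median; the margin is on the shift between the two levels alone, not on how accurate either level is. Applied to this step, the rule turns -65.4 kcal/mol into -55.9 kcal/mol (plus 9.5 kcal/mol), where B3LYP-D3(BJ)/def2-TZVP gives -53.9 kcal/mol, a gap of 2.0 kcal/mol, outside the margin.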